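The ring of five atoms in which the bonds change stands at the saddle point of the reaction `COC(=O)[N-:1]/[N+:6](C)=[N:9]/C.FC(F)[C:4]#[CH:3]>>COC(=O)[N:1]1[N:6](C)[N:9](C)[CH:3]=[C:4]1C(F)F`. One molecule, `C/[N:9]=[N+:6](\C)[N-:1]C(=O)OC`, brings a chain of three nitrogens, N1, N6 and N9, into that ring. N1 carries the methoxycarbonyl group and a formal negative charge, N6 carries a methyl group and a formal positive charge, and N9 carries a methyl group and is drawn with a double bond to N6. The other molecule, `[CH:3]#[C:4]C(F)F`, is a terminal alkyne and brings two carbons: C3 bears the hydrogen, C4 bears the difluoromethyl group, and C3-C4 is drawn as a triple bond. The two ends of the chain, N1 and N9, meet the two ends of the alkyne. Two bonds form in this step: N9-C3 forms at the hydrogen-bearing carbon, and N1-C4 forms at the carbon with the difluoromethyl group. The drawn valences then settle the rest: N9-N6 drops to a single bond and C3-C4 drops to a double bond. The product, `COC(=O)[N:1]1[C:4](C(F)F)=[CH:3][N:9](C)[N:6]1C`, is drawn as a five-membered ring of three adjacent nitrogens and two carbons, with C3-C4 as its one ring double bond and with no formal charges. Each group stays on its atom: the methoxycarbonyl group on N1, the methyl groups on N6 and N9, the difluoromethyl group on C4 and the hydrogen on C3.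

No structure was relaxed in a solvent: each number there rests on single points at the gas-phase geometries and is set against the gas phase; energies are electronic, at B3LYP-D3(BJ)/def2-SVP, the barrier counted from the complex of the two partners; 0.5 kcal/mol or less counts as about the same. The calculation gives this step a barrier of 12.6 kcal/mol in the gas phase. With the conductor-like model, acetonitrile raises the barrier by 0.5 kcal/mol; toluene raises it by 0.3 kcal/mol: both count as about the same as in the gas phase. In the product, the atoms of N1-C4 carry the methoxycarbonyl and difluoromethyl groups. With SMD, acetonitrile raises the barrier by 0.2 kcal/mol; toluene lowers it by 0.1 kcal/mol: both count as about the same as in the gas phase. The atoms of N9-C3 carry a methyl group and the hydrogen. The conductor-like model and SMD lie within 0.5 kcal/mol of each other in the barrier, for each solvent. The charges are IAO charges. The labelled atoms are the three nitrogens of the chain, N1, N6 and N9, and the two alkyne carbons, C3 and C4; at them N9-C3 and N1-C4 form, N9-N6 drops to a single bond and C3-C4 drops to a double bond. The labelled atoms bear 0.25 e less charge, whatever its sign, at the transition state than at the reactant end of the path. In every 100 steps computed alike whose labelled atoms bear over 0.10 e less charge, signs aside, at the transition state, acetonitrile in the conductor-like model lowers the barrier in 31, raises it in 34 and leaves it about the same in 35: this step belongs to the 35 with about the same barrier; in SMD acetonitrile leaves this step's barrier about the same.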